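In `CC[N+:4](=[CH2:6])[O-:1].O=[N+]([O-])[C:7]1=[CH:9]CCC1>>CC[N:4]1[CH2:6][C@:7]2([N+](=O)[O-])CCC[C@@H:9]2[O:1]1` two bonds have to form, C6-C7 and O1-C9. Nothing is cut outright: C6-N4 drops to a single bond and C7-C9 drops to a single bond, while O1 and N4 stay joined. The new bonds start from the two ends of the chain O1, N4, C6 in `[CH2:6]=[N+:4]([O-:1])CC`, where N4 bears the formal positive charge and O1 the formal negative one. They end on the two carbons of the ring double bond. The product `CC[N:4]1[CH2:6][C@:7]2([N+](=O)[O-])CCC[C@@H:9]2[O:1]1` holds a new five-membered ring of O1, N4, C6, C7 and C9, fused at C7 and C9 to the old carbon ring.

Which group is changed, and where does it sit? In the nitro member, `O=[N+]([O-])[C:7]1=[CH:9]CCC1`, C7 bears a nitro group. In the difluoromethyl member, `FC(F)[C:7]1=[CH:9]CCC1`, C7 bears a difluoromethyl group. Everything else stays as drawn, `[CH2:6]=[N+:4]([O-:1])CC` included. The group therefore sits directly on an atom that gains a bond, C7 of C6-C7, and next to C9, the carbon of O1-C9. In the product C7 carries no hydrogen, and C9 keeps its one.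

Three questions are open. How high is the barrier with each group? How do the two new bonds stand at the transition state? And where does the step end?

The barrier comes up here. Unless something else is named, an energy here is an electronic energy at ωB97M-V/def2-TZVP on geometries from B3LYP-D3(BJ)/def2-SVP in the gas phase and a barrier is counted from the separated molecules. Across the pair, going from the difluoromethyl member to the nitro member lowers the barrier in electronic energy above the separated molecules at ωB97M-V/def2-TZVP//B3LYP-D3(BJ)/def2-SVP in the gas phase by 5.7 kcal/mol, from 8.0 kcal/mol to 2.3 kcal/mol.

What do the two transition states look like? Bonds and charges are the measure now, and by bond order is meant the Wiberg bond order in the IAO basis, by charge the IAO charge, at B3LYP-D3(BJ)/def2-SVP. In the calculation, the transition state is early in both members.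

The group stands on C7. The bond to ask about then is C6-C7, with O1-C9 beside it. How do these two stand in the difluoromethyl member? C6-C7 and O1-C9 are about equally far along at the transition state of the difluoromethyl member. And how evenly do the bonds change across the pair? The synchronicity at the transition state of the difluoromethyl member, 0.99, is larger than that at the transition state of the nitro member, 0.85. The two members are about the same in the mean share of their change in bond order that the two forming bonds have made and the charge on C6, all at the transition state.

What charge sits on the atoms that take up the new bonds? C7 carries the group, and here the charge on C7 at the transition state of the nitro member, -0.03 e, is more positive than that at the transition state of the difluoromethyl member, -0.09 e. At C9, its neighbour in the ring, the charge on C9 at the transition state of the nitro member, -0.02 e, is more positive than that at the transition state of the difluoromethyl member, -0.06 e. For O1, the partner of C9 in the new bond, the charge on O1 at the transition state of the nitro member, -0.41 e, is more positive than that at the transition state of the difluoromethyl member, -0.44 e.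

Where does the step end? The reaction energy in electronic energy between the separate, relaxed molecules of the two sides at ωB97M-V/def2-TZVP//B3LYP-D3(BJ)/def2-SVP in the gas phase for the difluoromethyl member, -38.5 kcal/mol, and that for the nitro member, -38.8 kcal/mol, are about the same.

One question remains: how do the two barriers look with the energies of the geometry optimisation itself? The barrier in electronic energy above the separated molecules at B3LYP-D3(BJ)/def2-SVP in the gas phase for the difluoromethyl member, 1.2 kcal/mol, is higher than that for the nitro member, -3.0 kcal/mol.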